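`C=[C:9](C)[CH:2](C)[C:7](C)=[O:1].[OH2:3]`

A methyl group sits on each of C2, C7 and C9 in the step as drawn, `C=[C:9](C)[CH:2](C)[C:7](C)=[O:1].[OH2:3]>>C=[C:9](C)[C:7](C)([OH:1])[CH:2](C)[OH:3]`. The steps of one class all share one pattern of changing bonds between the same elements; in this step a carbon-carbon bond forms, a carbon-oxygen bond forms, a hydrogen-oxygen bond forms, a carbon-carbon bond breaks, a hydrogen-oxygen bond breaks and a carbon-oxygen double bond becomes a single bond; the members are steps that start from two molecules, taken from a public data set and computed anew. The sorting looks at the changing bonds and at which of them share an atom, at nothing beyond in the molecules; the members hold up to 10 non-hydrogen atoms. One molecule is a ketone: C7 is the carbonyl carbon, double-bonded to O1, and it carries its methyl group and the neighbouring carbon C2. C2 is a methine carbon with one hydrogen, and besides its methyl group it bears an isopropenyl group, attached through C9, whose other end is a methylene. The other molecule is water, with O3 bonded to H3 and to another hydrogen. The isopropenyl group changes its carbon of attachment: C2-C9 breaks and C7-C9 forms. Water is split in the same step: O3-H3 breaks, C2-O3 forms, and O1-H3 forms on the carbonyl oxygen. C7-O1 drops to a single bond. At the saddle point the reacting atoms C2, C7, C9, O1, O3 and H3 form a ring of six atoms. The product is a diol with its two hydroxyl groups on neighbouring carbons: C7 now bears the isopropenyl group and the hydroxyl group on O1, and C2 bears the hydroxyl group on O3. The geometries come from B3LYP-D3(BJ)/def2-SVP; the barriers, electronic energies in the gas phase, count from the separated molecules. Between M06-2X/def2-TZVP and ωB97M-V/def2-TZVP this step's barrier moves by -0.1 kcal/mol: from 65.2 kcal/mol to 65.1 kcal/mol. Of its class 33 steps are computed alike: for them that move has a median of -0.2 kcal/mol, and eight of ten lie between -0.8 kcal/mol and +0.6 kcal/mol: this step lies inside that span. The class's median move is small, -0.2 kcal/mol, so it is the allowance that counts; the barrier at ωB97M-V/def2-TZVP of a next step computed alike is estimated by its barrier at M06-2X/def2-TZVP with the class's median added, give or take 0.8 kcal/mol: eight of ten or more of the counted steps lay inside. This step's own barriers, 65.2 kcal/mol at M06-2X/def2-TZVP and 65.1 kcal/mol at ωB97M-V/def2-TZVP, differ by 0.1 kcal/mol; once the median is added the distance is 0.1 kcal/mol (the sum: 65.0 kcal/mol): within the allowance. This step is itself among the 33 steps counted.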